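In `CN(C)C(=O)[C@@H:9](C)[CH2:7][O:4][C:1](C)=[O:5]>>C[C:1]([OH:5])=[O:4].CN(C)C(=O)[C:9](C)=[CH2:7]`, what has to happen to the bonds, and how high is the barrier?

The bonds that have to be made and broken are these: H9-O5 forms, H9-C9 breaks and C7-O4 breaks. As drawn, from left to right, this step is an ester pyrolysis (syn elimination of an acid from a carboxylic or carbonic ester).

Let us read the reactant, `C[C:1](=[O:5])[O:4][CH2:7][C@H:9](C)C(=O)N(C)C`, from the acid end. C1 is the carbonyl carbon of an acetate group: it bears a methyl group, the carbonyl oxygen O5 and the ester oxygen O4. O4 is bonded to the methylene carbon C7, and C7 is joined to C9. C9 carries four different groups: H9, a methyl group, C7 and the carbonyl carbon of a dimethylamide group. It is a stereocentre as drawn. The hydrogen that leaves is H9, and it stands on C9, one carbon along from C7, which bears the ester oxygen. Its new partner is O5, the carbonyl oxygen of the same ester group.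

At the saddle point the reacting atoms form a ring of six atoms: H9, O5, C1, O4, C7 and C9. Three further bonds change in the same step: C9-C7 rises to a double bond, O4-C1 rises to a double bond, and C1-O5 drops to a single bond. The nitrogen carries two methyl groups, and the dimethylamide group keeps all its bonds apart from the one position at C9 that stays attached throughout. The products are acetic acid, `C[C:1](=[O:4])[OH:5]`, with the former H9 now on O5, and the amide `[CH2:7]=[C:9](C)C(=O)N(C)C`, whose C9 is a stereocentre no longer and bears the methylene end C7 through the new double bond.

Both barriers are electronic energies in the gas phase, counted from the reactant at its lowest located minimum, on geometries from B3LYP-D3(BJ)/def2-SVP. Between B3LYP/def2-SVP and B3LYP-D3(BJ)/def2-SVP this step's barrier moves by +0.9 kcal/mol: from 47.7 kcal/mol to 48.6 kcal/mol. For that change the class's median is -0.2 kcal/mol over 95 steps computed alike; eight of ten lie between -1.1 kcal/mol and +0.7 kcal/mol; this step lies over the upper end of that span. Between B3LYP/def2-SVP and B3LYP-D3(BJ)/def2-SVP the class's median move is small, -0.2 kcal/mol: on a next step of this class computed alike it is the allowance that counts: 0.9 kcal/mol around the barrier at B3LYP/def2-SVP with the median added, as in eight of ten or more of these steps. This step's own sum, 47.5 kcal/mol, misses its barrier at B3LYP-D3(BJ)/def2-SVP by 1.1 kcal/mol: more than the allowance; with nothing added the two barriers lie 0.9 kcal/mol apart; this step is one of the 95 steps counted.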